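The pentafluorophenyl member: `C[C@@H:2]1[C:6](=O)[CH:8]=[C:3]1c1c(F)c(F)c(F)c(F)c1F>>C/[CH:2]=[C:3](/c1c(F)c(F)c(F)c(F)c1F)[CH:8]=[C:6]=O`. The ethoxycarbonyl member: `CCOC(=O)[C:3]1=[CH:8][C:6](=O)[C@@H:2]1C>>CCOC(=O)/[C:3]([CH:8]=[C:6]=O)=[CH:2]/C`. The pair shown is made of two reactions of a single class: from left to right as drawn, an electrocyclic ring opening of a cyclobutenone to a vinylketene each time.

A single change separates the two structures: the group on C3 is a pentafluorophenyl group in the pentafluorophenyl member and an ethoxycarbonyl group in the ethoxycarbonyl member. On the left-hand side of each reaction stands a four-membered carbon ring that contains a ketone and one double bond. Within that ring, C6 is the ketone carbon, the double bond joins C3 and C8, and C2 stands between C3 and C6 and carries a methyl group. On the right-hand side the ring is gone, and an open chain runs from C2, with its methyl group, through C3 and C8 to C6, which ends the chain as the ketene carbon with its oxygen. The bond C6-C2 breaks. No pair of atoms unbonded on the left-hand side is bonded on the right-hand side. C6-C8 rises to a double bond, C3-C2 rises to a double bond, and C8-C3 drops to a single bond. The changed group stands on C3 on both sides of both reactions, directly on an atom whose bonds change. A ring carbon of the pentafluorophenyl group is the atom bonded to C3 in the pentafluorophenyl member, and the carbonyl carbon of the ethoxycarbonyl group is the atom bonded to C3 in the ethoxycarbonyl member. C2, one end of the broken bond, is next to C3 on each side, and C6, the other end, lies two bonds from C3.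

Either member's reaction energy is a difference between the reactant and the product, each at its lowest located minimum: right-hand side less left-hand side; reactants and products keep the structures optimised at B3LYP-D3(BJ)/def2-SVP, at whichever level their energy is computed; the four reaction energies are electronic energies, computed for the gas phase; reaction energies are ranked with their signs, the more negative being the lower, and not ranked at 1.0 kcal/mol or less apart. At B3LYP/def2-SVP the reaction energy of the pentafluorophenyl member is 1.1 kcal/mol and that of the ethoxycarbonyl member -10.1 kcal/mol; the two differ by 11.2 kcal/mol, with the ethoxycarbonyl member the lower. At B3LYP-D3(BJ)/def2-SVP the pentafluorophenyl member shows a reaction energy of 0.5 kcal/mol, the ethoxycarbonyl member one of -10.6 kcal/mol; the ethoxycarbonyl member's reaction energy is the lower of the two, by 11.1 kcal/mol. The ethoxycarbonyl member's reaction energy less the pentafluorophenyl member's equals the energy of an exchange on paper, in which the ethoxycarbonyl member's reaction runs forwards and the pentafluorophenyl member's backwards. As the level changes, the pentafluorophenyl member's reaction energy shifts by -0.6 kcal/mol, the ethoxycarbonyl member's by -0.5 kcal/mol: the difference goes from -11.2 kcal/mol to -11.1 kcal/mol, a change of 0.1 kcal/mol. In this class, where 350 pairs of 307 reactions are counted, this change of level shifts a reaction energy by 0.6 kcal/mol and the difference within a pair by 0.4 kcal/mol, median sizes; in eight pairs out of ten the difference changes by at most 0.8 kcal/mol; ranking is possible at B3LYP/def2-SVP for 253 pairs: at B3LYP-D3(BJ)/def2-SVP the ranking comes out the same in 238, opposite in none, too close to call in 15; that count includes this pair. For one more pair from the class, the difference at B3LYP-D3(BJ)/def2-SVP can be put equal to the one at B3LYP/def2-SVP, a rule that is off by 0.8 kcal/mol or less eight times out of ten; the lower member stays the lower in 238 of 253 pairs that can be ranked; for a single reaction energy the median shift is 0.6 kcal/mol, above the difference's 0.4 kcal/mol yet under two times that; the 0.8 kcal/mol reflects how the differences scatter, not how accurate either level is. This pair's own difference changes by 0.1 kcal/mol between the two settings, within the rule's 0.8 kcal/mol; the ethoxycarbonyl member stays the lower member, at B3LYP/def2-SVP and at B3LYP-D3(BJ)/def2-SVP.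

How often such an estimate holds was counted on some computed cases of the class; for further cases it may hold less often.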